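The bonds that have to be broken in `C[Si](C)(C)C[C@H:2]1[CH:3]=[CH:8][CH2:6][C:5](=O)[O:9]1>>C[Si](C)(C)C/[CH:2]=[CH:3]\[CH:8]=[CH2:6].O=[C:5]=[O:9]` are C6-C5 and C2-O9, while C6-C8, C3-C2 and O9-C5 each rise to a double bond and C8-C3 drops to a single bond. The step drawn here, read from left to right, is a retro-hetero-Diels-Alder loss of carbon dioxide from a 3,6-dihydro-2-pyranone to a diene. The reactant is a six-membered lactone whose ring runs from O9 through C2, C3, C8, C6 and C5 back to O9. C5 is the carbonyl carbon of the ring's ester group: it bears the exocyclic oxygen and is single-bonded to O9 and to C6. O9 is the ring oxygen and links C5 to C2. C2 is the one stereocentre of the molecule; it carries a hydrogen and a trimethylsilylmethyl group, a methylene that links the ring to a silicon atom with three methyl groups. C3 and C8 each carry one hydrogen and share the ring's one carbon-carbon double bond. C6 is a methylene between C8 and C5. The ring is cut at two places: C2-O9 breaks on one side and C6-C5 breaks on the other, so it comes apart into a fragment holding O9 and C5 and a fragment holding C2, C3, C8 and C6. Every hydrogen stays on its carbon. The first fragment is carbon dioxide, `O=[C:5]=[O:9]`, in which C5 now bears two double-bonded oxygens, O9 and the carbonyl oxygen of the lactone. The second is the open-chain diene `[CH2:6]=[CH:8]/[CH:3]=[CH:2]\C[Si](C)(C)C`, in which C6 is a terminal methylene and C2 bears the trimethylsilylmethyl group; as drawn, that group and C8 stand cis across the new C3-C2 double bond. The stereocentre at C2 is gone, and neither product holds a ring. B3LYP-D3(BJ)/def2-SVP, gas phase, for energies, geometries and harmonic frequencies alike; in this class one molecule passes through the saddle point, and both barriers count from the reactant at its lowest located minimum. Vibrations keep half a quantum each even at absolute zero: the zero-point energy; its change on the way to the saddle point goes into the barrier. This reaction's barrier: 39.3 kcal/mol in electronic energy, 37.0 kcal/mol with zero-point energy; the correction is -2.3 kcal/mol. Over 491 counted reactions of the class: a median of -2.5 kcal/mol, -2.8 kcal/mol to -2.1 kcal/mol for four in five. Among these reactions a correction of -2.5 kcal/mol brought the electronic barrier to the one with zero-point energy, within a margin of 0.4 kcal/mol, in at least four cases in five. Here: 39.3 kcal/mol less 2.5 kcal/mol leaves 36.8 kcal/mol, against 37.0 kcal/mol computed: 0.2 kcal/mol apart, inside the margin.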